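When people quote "the barrier" for this methyl-substituted tetrazine and this sulfone, which number do they mean?

Let us begin with the molecules themselves. In `C[c:10]1[n:9][n:4][cH:3][n:6][n:11]1` the ring has six atoms, four of them nitrogen. C10 carries a methyl group and C3 carries a hydrogen. These two carbons stand opposite each other in the ring, with N9 and N4 on one side and N6 and N11 on the other. In the partner, `CS(=O)(=O)[C:8](C)=[CH2:5]`, C8 carries a methyl group and a methylsulfonyl group, and C5 is a plain methylene end. Two bonds form, C10-C8 and C3-C5. C8-C5 drops to a single bond. In the drawn product, `C[C@:8]1(S(C)(=O)=O)[CH2:5][C@H:3]2[N:4]=[N:9][C@:10]1(C)[N:11]=[N:6]2`, N9-N4 rises to a double bond, and so does N11-N6. The substituted carbon of each partner is thus joined to the other, and the two unsubstituted ring and chain carbons are joined as well.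

Between these molecules and that product lies one saddle point. How high is it, and does its height stay the same when we change what we mean by energy? Which way does each change go?

We need a convention for the starting number. What follows is electronic energy at ωB97M-V/def2-TZVP on geometries from B3LYP-D3(BJ)/def2-SVP in the gas phase wherever nothing else is named, with each barrier counted from the separated molecules. The calculation gives this step a barrier of 18.6 kcal/mol in electronic energy above the separated molecules at ωB97M-V/def2-TZVP//B3LYP-D3(BJ)/def2-SVP in the gas phase.

Now take the kinds of energy in turn, as a ladder. On the first rung, going from electronic energy to electronic energy with zero-point energy at B3LYP-D3(BJ)/def2-SVP in the gas phase raises the barrier, counted from the separated molecules, by 1.9 kcal/mol. That places the step at a barrier of 20.5 kcal/mol in electronic energy with zero-point energy above the separated molecules at ωB97M-V/def2-TZVP//B3LYP-D3(BJ)/def2-SVP in the gas phase.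

The next rung brings thermal terms, and here we meet a barrier of 19.5 kcal/mol in enthalpy above the separated molecules at ωB97M-V/def2-TZVP//B3LYP-D3(BJ)/def2-SVP in the gas phase. Set against the starting number, going from electronic energy to enthalpy at B3LYP-D3(BJ)/def2-SVP in the gas phase moves the barrier, counted from the separated molecules, by 0.9 kcal/mol, which counts as about the same.

What happens on the rung of free energy? Here going from electronic energy to free energy (harmonic, 1 atm) at B3LYP-D3(BJ)/def2-SVP in the gas phase raises the barrier, counted from the separated molecules, by 17.6 kcal/mol. The step then stands at a barrier of 36.2 kcal/mol in free energy (harmonic, 1 atm) above the separated molecules at ωB97M-V/def2-TZVP//B3LYP-D3(BJ)/def2-SVP in the gas phase.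

The treatment of the low modes is a further choice inside that same kind of energy. With that choice made, the step has a barrier of 35.6 kcal/mol in free energy (low modes after Grimme, 1 atm) above the separated molecules at ωB97M-V/def2-TZVP//B3LYP-D3(BJ)/def2-SVP in the gas phase.

One choice remains. A standard state names the conditions at which each species is counted, and for dissolved species a free energy refers to a fixed concentration of each solute and not to a fixed gas pressure. On that footing, the harmonic treatment gives a barrier of 34.3 kcal/mol in free energy (harmonic, 1 M) above the separated molecules at ωB97M-V/def2-TZVP//B3LYP-D3(BJ)/def2-SVP in the gas phase. The treatment of the low modes gives a barrier of 33.8 kcal/mol in free energy (low modes after Grimme, 1 M) above the separated molecules at ωB97M-V/def2-TZVP//B3LYP-D3(BJ)/def2-SVP in the gas phase.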